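Which bonds have to be made and broken in `C[C:5](=[O:4])[N-:7][N+:8]#[C:6]c1ncco1>>C[c:5]1[o:4][c:6](-c2ncco2)[n:8][n:7]1`? The step drawn here, read from left to right, is a ring closure of an N-acyl nitrile imine to a 1,3,4-oxadiazole. Count them and you find one bond to make, C6-O4, and none that breaks outright; the rest of the work is changes of order in bonds that stay.

What is the reactant? Read `C[C:5](=[O:4])[N-:7][N+:8]#[C:6]c1ncco1` from the left. A methyl group sits on C5, C5 is double-bonded to O4, and C5 is singly bonded to N7. N7 carries a formal negative charge and is bonded to N8, which carries a formal positive charge. N8 is triple-bonded to C6, and C6 bears a five-membered oxazole ring, attached through the ring carbon that stands between the ring nitrogen and the ring oxygen. So you have an open chain of five reacting atoms, O4, C5, N7, N8 and C6, with the two opposite formal charges on neighbouring nitrogens and a neutral molecule overall.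

Where are the ends of that chain? O4 stands at one end and C6 at the other, and these are the two atoms that join. C5-O4 drops to a single bond. N7-C5 rises to a double bond. C6-N8 drops from a triple to a double bond.

What is new in the product, `C[c:5]1[n:7][n:8][c:6](-c2ncco2)[o:4]1`? It has a five-membered ring of O4, C5, N7, N8 and C6, and both formal charges are gone. C5 is now a ring carbon bearing the methyl group, C6 a ring carbon bearing the oxazole ring, and O4 bridges the two. No atom enters or leaves: reactant and product are isomers.

Counted from the reactant at its lowest located minimum: electronic energies, gas phase, geometries from B3LYP-D3(BJ)/def2-SVP throughout. 7.1 kcal/mol at B3LYP-D3(BJ)/def2-SVP, 6.2 kcal/mol at B3LYP-D3(BJ)/def2-TZVP: this step's barrier moves by -0.9 kcal/mol between the two. For that change the class's median is -0.2 kcal/mol over 97 steps computed alike; eight of ten lie between -0.9 kcal/mol and -0.1 kcal/mol; this step lies at the lower edge of that span. A small median move, -0.2 kcal/mol: what counts on a next step of this class computed alike is the allowance, 0.7 kcal/mol around the barrier at B3LYP-D3(BJ)/def2-SVP with the median added: it held in eight of ten or more of these steps. This step's own sum, 6.9 kcal/mol, misses its barrier at B3LYP-D3(BJ)/def2-TZVP by 0.7 kcal/mol: within the allowance; without the median added the miss is 0.9 kcal/mol; this step is one of the 97 steps counted.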